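`CC[N-:3]/[N+:7](C)=[N:8]/C.COC(=O)[CH:1]=[CH2:9]`

Bonds to make: N8-C1 and N3-C9, in `CC[N-:3]/[N+:7](C)=[N:8]/C.COC(=O)[CH:1]=[CH2:9]>>CC[N:3]1[N:7](C)[N:8](C)[C@@H:1](C(=O)OC)[CH2:9]1`. As drawn, from left to right, this step is a 1,3-dipolar cycloaddition of an azimine to an alkene.

Notes on the azimine: it is an open chain of three nitrogens. N3 carries the ethyl group and the formal negative charge. N7, the middle atom, carries a methyl group and the formal positive charge. N8, at the other end, carries a methyl group and is drawn double-bonded to N7. The alkene is methyl acrylate: C1 bears the methyl ester group and one hydrogen, and C9 is the methylene end. The new bonds pair N8 with the ester-bearing C1 and N3 with the methylene C9. Nothing comes apart in the drawing: N8-N7 drops to a single bond, and C1-C9 drops to a single bond. The product is a neutral five-membered ring with three nitrogens in a row and two carbons. C1 now has N8, C9, the ester carbon and its hydrogen as neighbours, and it is drawn as a stereocentre with one configuration.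

A barrier is counted from the separated molecules; a solvent model enters by single points alone, on the geometries optimised in the gas phase; all barriers rest on electronic energies from B3LYP-D3(BJ)/def2-SVP. The path computed for this step runs through the endo saddle point. This step's barrier stands at 8.8 kcal/mol in the gas phase and at 9.3 kcal/mol in a conductor-like polarizable continuum model of toluene; that makes a shift of +0.5 kcal/mol. Among the steps counted for the class, 205 in all, eight of ten shifts lie from +1.0 kcal/mol to +3.5 kcal/mol, around a median of +2.3 kcal/mol; this step is one of the counted; it lies below that span. Should a further step of the class come up, the estimate of the barrier in the conductor-like model of toluene is the value in the gas phase plus 2.3 kcal/mol, in most cases within 1.3 kcal/mol (so far does the span reach from its median); the margin tells how well the one medium's barrier can stand in for the other's, nothing on the continuum model's accuracy; at 1.3 kcal/mol the margin is over half of the median's 2.3 kcal/mol: the rule says which way the barrier shifts rather than how far. Worked through for this step, 8.8 kcal/mol plus 2.3 kcal/mol equals 11.1 kcal/mol; the barrier computed in the conductor-like model of toluene is 9.3 kcal/mol, and that leaves 1.8 kcal/mol, outside the margin; the barrier in the gas phase, left as it is, lies 0.5 kcal/mol from the value computed in the conductor-like model of toluene: nearer than the rule's estimate.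

How often such an estimate holds was counted on some computed cases of the class; for further cases it may hold less often.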